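Two bonds have to be made in `CO/[C:3]([CH:4]=[CH2:8])=[CH:5]\CCC/[CH:7]=[CH:2]/C(F)(F)F>>CO[C:3]1=[CH:4][CH2:8][C@H:2](C(F)(F)F)[C@H:7]2CCC[C@H:5]12`: C8-C2 and C5-C7. As drawn, no bond breaks outright; C8-C4, C3-C5 and C2-C7 each drops to a single bond, and C4-C3 rises to a double bond. The step drawn here, read from left to right, is an intramolecular Diels-Alder reaction.

What can be trusted from the drawing alone? C3 carries the methoxy group, C2 carries the trifluoromethyl group, and a chain of three methylene groups links C5 to C7. The atoms C3, C4, C8, C2, C7 and C5 close a six-membered ring, and the chain closes a five-membered ring on C5-C7, so the product has two fused rings.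

The drawing gives no energy, and a sceptic asks what stands behind any energy. The saddle point and the minima on both sides were optimised at B3LYP-D3(BJ)/def2-SVP in the gas phase. At the saddle point the ring fusion is trans. Every other level named below is a single point on those geometries. How high is the barrier, then, and how far does that number differ from level to level?

Energies are given in electronic energy at B3LYP-D3(BJ)/def2-SVP in the gas phase, unless something else is named, and a barrier is counted from the reactant at its lowest located minimum. For this step the calculation finds a barrier of 18.8 kcal/mol in electronic energy above the reactant at its lowest located minimum at B3LYP-D3(BJ)/def2-SVP in the gas phase. What does a change of basis set alone give? The step then has a barrier of 19.0 kcal/mol in electronic energy above the reactant at its lowest located minimum at B3LYP-D3(BJ)/6-31G(d)//B3LYP-D3(BJ)/def2-SVP in the gas phase. And a different functional? Here the step has a barrier of 23.5 kcal/mol in electronic energy above the reactant at its lowest located minimum at M06-2X/6-311+G(d,p)//B3LYP-D3(BJ)/def2-SVP in the gas phase. A third functional comes with two basis sets, and the step has a barrier of 22.8 kcal/mol in electronic energy above the reactant at its lowest located minimum at ωB97X-D/def2-SVP//B3LYP-D3(BJ)/def2-SVP in the gas phase. The remaining single point brings a barrier of 25.2 kcal/mol in electronic energy above the reactant at its lowest located minimum at ωB97X-D/6-311+G(d,p)//B3LYP-D3(BJ)/def2-SVP in the gas phase.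

A barrier is one end of the question; what about the two sides of the step? The calculation has a reaction energy in electronic energy between the separate, relaxed molecules of the two sides at B3LYP-D3(BJ)/def2-SVP in the gas phase that comes to -39.3 kcal/mol. Next comes a reaction energy in electronic energy between the separate, relaxed molecules of the two sides at B3LYP-D3(BJ)/6-31G(d)//B3LYP-D3(BJ)/def2-SVP in the gas phase that comes to -39.2 kcal/mol. Then there is a reaction energy in electronic energy between the separate, relaxed molecules of the two sides at M06-2X/6-311+G(d,p)//B3LYP-D3(BJ)/def2-SVP in the gas phase that comes to -40.6 kcal/mol. The third functional brings a reaction energy in electronic energy between the separate, relaxed molecules of the two sides at ωB97X-D/def2-SVP//B3LYP-D3(BJ)/def2-SVP in the gas phase that comes to -47.7 kcal/mol. Its other basis set brings a reaction energy in electronic energy between the separate, relaxed molecules of the two sides at ωB97X-D/6-311+G(d,p)//B3LYP-D3(BJ)/def2-SVP in the gas phase that comes to -42.0 kcal/mol.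

One thing remains to be known: the size of each shift in the barrier, taken in the same order. Going from B3LYP-D3(BJ)/def2-SVP to B3LYP-D3(BJ)/6-31G(d)//B3LYP-D3(BJ)/def2-SVP, in electronic energy in the gas phase, moves the barrier, counted from the reactant at its lowest located minimum, by 0.2 kcal/mol, which counts as about the same. Next, going from B3LYP-D3(BJ)/def2-SVP to M06-2X/6-311+G(d,p)//B3LYP-D3(BJ)/def2-SVP, in electronic energy in the gas phase, raises the barrier, counted from the reactant at its lowest located minimum, by 4.7 kcal/mol. For the third functional, going from B3LYP-D3(BJ)/def2-SVP to ωB97X-D/def2-SVP//B3LYP-D3(BJ)/def2-SVP, in electronic energy in the gas phase, raises the barrier, counted from the reactant at its lowest located minimum, by 4.0 kcal/mol. With its other basis set, going from B3LYP-D3(BJ)/def2-SVP to ωB97X-D/6-311+G(d,p)//B3LYP-D3(BJ)/def2-SVP, in electronic energy in the gas phase, raises the barrier, counted from the reactant at its lowest located minimum, by 6.5 kcal/mol.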